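Let us read the drawing before anything else. In `CC(=O)[C:9]#[N+:6][O-:3]` the carbon C9 carries an acetyl group and is tied through N6 to the terminal oxygen O3, which bears the formal negative charge. In `C[C:7]1=[CH:2]CCC1=O` the ring alkene runs between C7 and C2. C7 carries a methyl group and sits next to the ring carbonyl, while C2 carries one hydrogen. The C9-C7 bond forms and the O3-C2 bond forms, so a new ring closes onto the cyclopentanone and we arrive at `CC(=O)[C:9]1=[N:6][O:3][C@@H:2]2CCC(=O)[C@:7]12C`, with C7 bound to four carbons. At the saddle point the reacting atoms make a ring of five.

What would one say from the structures alone? The forecaster reasoned that an acetyl group on the dipole and a carbonyl on the alkene leave both partners electron-poor, so that they should combine sluggishly. It thought that putting the dipole carbon on the methyl-bearing carbon would go against the polarity of the enone and would cost extra, but the premise is mistaken: this orientation matches that polarity, joining the nucleophilic oxygen O3 to the electrophilic beta carbon C2. The forecaster expected a strongly downhill reaction, since two pi bonds would be traded for two sigma bonds, and it expected the lost enone conjugation to trim that somewhat.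

Now we need a convention: barriers are counted from the separated molecules; unless something else is named they are given in electronic energy, in the gas phase, at ωB97M-V/def2-TZVP//B3LYP-D3(BJ)/def2-SVP. On the height of the saddle point, the blind forecast of 19.0 kcal/mol for the barrier in electronic energy above the separated molecules at ωB97M-V/def2-TZVP//B3LYP-D3(BJ)/def2-SVP in the gas phase was 6.0 kcal/mol too high. The blind forecast of -42.0 kcal/mol for the reaction energy in electronic energy between the separate, relaxed molecules of the two sides at ωB97M-V/def2-TZVP//B3LYP-D3(BJ)/def2-SVP in the gas phase was 5.2 kcal/mol too high.

We walk through the kinds of energy next. With vibrations included, going from electronic energy to electronic energy with zero-point energy at B3LYP-D3(BJ)/def2-SVP in the gas phase raises the barrier, counted from the separated molecules, by 1.2 kcal/mol. One step further, going from electronic energy to enthalpy at B3LYP-D3(BJ)/def2-SVP in the gas phase moves the barrier, counted from the separated molecules, by 0.5 kcal/mol, which counts as about the same. Then comes the term that changes the picture: going from electronic energy to free energy (harmonic, 1 atm) at B3LYP-D3(BJ)/def2-SVP in the gas phase raises the barrier, counted from the separated molecules, by 15.3 kcal/mol. The standard state of a free energy for dissolved species is a fixed unit concentration of each species, in place of a fixed unit pressure of gas. With that state and the Grimme handling of low modes we obtain a 26.6 kcal/mol barrier in free energy (low modes after Grimme, 1 M) above the separated molecules at ωB97M-V/def2-TZVP//B3LYP-D3(BJ)/def2-SVP in the gas phase.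

Keeping the geometries and changing the level, the barrier in electronic energy above the separated molecules in the gas phase, always with the saddle point and the minima on both sides as optimised at B3LYP-D3(BJ)/def2-SVP, comes to 7.7 kcal/mol at B3LYP-D3(BJ)/def2-SVP, 16.0 kcal/mol at B3LYP/6-31G(d), 13.3 kcal/mol at M06-2X/6-311+G(d,p) and 13.0 kcal/mol at ωB97M-V/def2-TZVP. For the surroundings we write up two cases. For toluene, going from the gas phase to the SMD (solvation model based on density) continuum model of toluene at B3LYP-D3(BJ)/def2-SVP, in electronic energy, raises the barrier, counted from the separated molecules, by 2.8 kcal/mol. For acetonitrile, going from the gas phase to the SMD (solvation model based on density) continuum model of acetonitrile at B3LYP-D3(BJ)/def2-SVP, in electronic energy, raises the barrier, counted from the separated molecules, by 2.8 kcal/mol.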